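On the left of `O=[S@@:9](c1cccc(F)c1)[O:7][CH2:4][C:1](Cl)=[CH2:5]>>O=[S:9](c1cccc(F)c1)([CH2:5][C:1](Cl)=[CH2:4])=[O:7]`, sulfur S9 carries three groups: a doubly bonded oxygen, a benzene ring with fluorine meta to sulfur, and O7. O7 is bonded to the methylene carbon C4, and C4 to C1, which bears the chlorine and is doubly bonded to the terminal methylene carbon C5. On the right, S9 is bonded to C5 and holds two doubly bonded oxygens, and C4 is now the terminal methylene carbon. Reading the two sides against each other, C5-S9 forms and C4-O7 breaks. In the same step, C1-C4 rises to a double bond, C5-C1 drops to a single bond and O7-S9 rises to a double bond. S9 is a stereocentre as drawn on the left; with two doubly bonded oxygens on the right, it is a stereocentre no longer. The new bond joins the two ends of the chain S9, O7, C4, C1, C5, so the reacting atoms form a ring of five atoms in the transition state.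

The step drawn here, read from left to right, is a [2,3] rearrangement of an allyl sulfinate to an allyl sulfone.

How high is the saddle point of this step, from which zero is the climb counted, and what happens to the number when the energy is evaluated anew on the same structures?

To attach a number to the climb, unless the sentence names something else, read every energy as electronic energy at ωB97M-V/def2-TZVP on geometries from B3LYP-D3(BJ)/def2-SVP in the gas phase and every barrier as measured from the reactant at its lowest located minimum. On that count, the saddle point stands at a 37.8 kcal/mol barrier at ωB97M-V/def2-TZVP//B3LYP-D3(BJ)/def2-SVP in the gas phase, in electronic energy, above the reactant at its lowest located minimum.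

The path that runs down from the saddle point ends in a minimum on the reactant side, and this minimum is a starting point of its own. Counted from there, the saddle point stands at a 36.2 kcal/mol barrier at ωB97M-V/def2-TZVP//B3LYP-D3(BJ)/def2-SVP in the gas phase, in electronic energy, above the minimum at the reactant end of the path.

The next question concerns the method that supplies the energy. Keeping the structures of the saddle point and of the minima on both sides as B3LYP-D3(BJ)/def2-SVP gave them, the barrier in electronic energy above the reactant at its lowest located minimum in the gas phase is 36.9 kcal/mol at B3LYP-D3(BJ)/def2-SVP, 33.5 kcal/mol at B3LYP/6-31G(d), 39.3 kcal/mol at M06-2X/def2-TZVP and 37.8 kcal/mol at ωB97M-V/def2-TZVP.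

What separates each of the other levels from the one that supplied the structures? With B3LYP-D3(BJ)/def2-SVP as the reference, B3LYP/6-31G(d)//B3LYP-D3(BJ)/def2-SVP gives a barrier, counted from the reactant at its lowest located minimum, that is 3.4 kcal/mol lower, in electronic energy in the gas phase. In the same comparison, with B3LYP-D3(BJ)/def2-SVP as the reference, M06-2X/def2-TZVP//B3LYP-D3(BJ)/def2-SVP gives a barrier, counted from the reactant at its lowest located minimum, that is 2.4 kcal/mol higher, in electronic energy in the gas phase.

Where does the step lead? The rearrangement has a reaction energy of 2.7 kcal/mol at B3LYP-D3(BJ)/def2-SVP in the gas phase, in electronic energy, between the minima at the two ends of the path. The calculation also finds a reaction energy of -11.5 kcal/mol at ωB97M-V/def2-TZVP//B3LYP-D3(BJ)/def2-SVP in the gas phase, in electronic energy, between the minima at the two ends of the path.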